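`CC(C)(C)/[C:7](=[N:3]\C)[C:1](C)=[N+:6]=[N-:4]`

A tert-butyl group sits on C7, a methyl group on N3 and a second methyl group on C1 in `CC(C)(C)/[C:7](=[N:3]\C)[C:1](C)=[N+:6]=[N-:4]>>CC(C)(C)[c:7]1[n:3](C)[n:4][n:6][c:1]1C`. The step drawn here, read from left to right, is a ring closure of an alpha-diazoimine to a 1,2,3-triazole.

What does the reactant look like along its reacting atoms? In `CC(C)(C)/[C:7](=[N:3]\C)[C:1](C)=[N+:6]=[N-:4]` an open chain runs from N3 through C7, C1 and N6 to N4. N3 carries its methyl group and is doubly bonded to C7. C7 carries the tert-butyl group and is singly bonded to C1, so the imine and the diazo group are directly joined.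

How is the diazo end built? C1 carries its methyl group and is doubly bonded to N6, and N6 is doubly bonded to N4. N6 bears a formal positive charge and N4 a formal negative charge. N4 is the end of the chain and bears no substituent. None of the reacting atoms bears a hydrogen atom.

Which bond is new? N3 and N4 are the two ends of the chain, and N3-N4 forms. No atom leaves the molecule, and every link of the chain stays in place.

Which bonds change their order as drawn? N3-C7 drops to a single bond. C7-C1 rises to a double bond. C1-N6 drops to a single bond.

What is new in the product? `C[c:1]1[n:6][n:4][n:3](C)[c:7]1C(C)(C)C` contains a five-membered ring of three nitrogen atoms and two carbon atoms, and it carries no formal charges as drawn. N3 now bears its methyl group and two ring neighbours, one of which is N4.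

Barriers from the reactant at its lowest located minimum, in electronic energy, in the gas phase, on geometries optimised at B3LYP-D3(BJ)/def2-SVP. This step's barrier is 9.8 kcal/mol at M06-2X/def2-TZVP and 7.9 kcal/mol at ωB97M-V/def2-TZVP: it moves by -1.9 kcal/mol. Over 65 steps of the class, computed alike, that change has a median of -2.4 kcal/mol; its middle eight tenths run from -3.0 kcal/mol to -1.9 kcal/mol: this step lies at the upper edge of that span. In eight of ten or more of these steps the class's median, added to the barrier at M06-2X/def2-TZVP, gave the barrier at ωB97M-V/def2-TZVP to within 0.6 kcal/mol: on a next step of the class computed alike allow for that much. For this step too the sum came within the allowance: 7.4 kcal/mol, 0.5 kcal/mol from its barrier at ωB97M-V/def2-TZVP; with nothing added the two barriers lie 1.9 kcal/mol apart; this step is itself among the 65 steps counted.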